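Reading `C[O:5][C:7][CH2:4]c1ccc(C#N)cc1>>C[O:5]/[CH:7]=[CH:4]/c1ccc(C#N)cc1` from the drawing, C7 carries a methoxy group through O5 and has C4 as its only other neighbour. C4 holds H4, a second hydrogen and a benzene ring with a cyano group at the opposite ring position. The oxygen therefore sits on the carbon that receives the hydrogen, and the ring sits on the carbon that gives it up. The step drawn here, read from left to right, is a 1,2-shift of hydrogen in a singlet carbene. H4 leaves C4 and ends on C7: the H4-C7 bond forms, the H4-C4 bond breaks, and C4-C7 rises to a double bond. Several questions are open. How long are the two bonds to H4 at the saddle point? How far has each one changed there? Which way does charge run as H4 moves? How high is the climb, and where does the step end?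

The bond that breaks starts with an H4-C4 distance of 1.11 Å at the reactant end of the path, and the bond that forms ends with an H4-C7 distance of 1.09 Å at the product end of the path. The optimised saddle point has lengths of 1.32 Å for H4-C7 and 1.33 Å for H4-C4 at the transition state. Bond orders are Wiberg bond orders in the IAO basis and charges are IAO charges, at B3LYP-D3(BJ)/def2-SVP. H4-C7 has covered 46% of the way to its product bond order at the transition state, and H4-C4 has covered 51% of the way to its product bond order. In absolute terms, the saddle point carries an H4-C7 bond order of 0.44 and an H4-C4 bond order of 0.45. The bonds among the heavy atoms take part as well, with a C4-C7 bond order of 1.38 and an O5-C7 bond order of 1.22. As a measure of how evenly the two bonds to hydrogen change, the calculation has a synchronicity of 0.95 at the transition state. The transition state is central, and the path has a single stage.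

Now the charges on the moving atom and on the atom that receives it. The migrating atom appears as H4 with a charge of 0.12 e at the reactant end of the path, set against H4 with a charge of 0.24 e at the transition state. The receiving carbon appears as C7 with a charge of 0.00 e at the reactant end of the path, set against C7 with a charge of -0.11 e at the transition state.

That leaves the energies. Energies are given in free energy (low modes after Grimme, 1 M) at ωB97M-V/def2-TZVP//B3LYP-D3(BJ)/def2-SVP in the gas phase, unless something else is named, and a barrier is counted from the minimum at the reactant end of the path. For the climb itself, the calculation gives a 19.5 kcal/mol barrier in free energy (low modes after Grimme, 1 M) above the minimum at the reactant end of the path at ωB97M-V/def2-TZVP//B3LYP-D3(BJ)/def2-SVP in the gas phase. The step ends at a -47.8 kcal/mol reaction energy in free energy (low modes after Grimme, 1 M) between the minima at the two ends of the path at ωB97M-V/def2-TZVP//B3LYP-D3(BJ)/def2-SVP in the gas phase.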